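The forecaster saw the structures and the bonds that change. It saw no number of the calculation. The reaction as drawn is `[C@@]12([C:1](c3ccccc3)=[CH2:4])[C@@H](CC(=C1c1ccccc1)CCCCCC)CN(C2)C.[CH2:2][N:9](C)C>>[C@@H]12CN(C[C@]2(C(=C(C1)CCCCCC)c1ccccc1)[C:1]([CH2:4][CH2:2][N:9](C)C)c1ccccc1)C`. The drawing shows an addition of a carbon radical to the methylene carbon of a vinyl arene. In the substrate, C4 is the methylene carbon of the double bond C4-C1, and C1 carries a phenyl ring and a quaternary ring carbon. In the dimethylaminomethyl radical, C2 is bonded to N9 and bears the unpaired electron. The new bond C4-C2 forms, and C4-C1 becomes single. In the product, C1 bears the unpaired electron.

The forecaster reasoned that attack at C4 would avoid the substituted alkene carbon and give a tertiary radical delocalised into the phenyl ring. Replacing a pi bond with a sigma bond should make the step clearly exothermic, and that should point to an early transition state. The forecaster reasoned that the nitrogen lone pair would stabilise the radical at C2. Part of that stabilisation should be lost on addition, which should raise the barrier a little and move the transition state slightly later. Polar acceleration should be modest, with no strongly electron-withdrawing group on the alkene. The quaternary ring carbon might twist the phenyl ring out of conjugation and add a small penalty. Direct hindrance at C4 should be small. In the gas phase, with electronic energies alone, dispersion attraction between the partners should offset part of the intrinsic barrier. The forecaster concluded that the barrier should be low, and it pictured the forming bond C4-C2 as long.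

The zero is the separated molecules, with gas-phase electronic energy. The source of energies and structures is OrbMol v2, a neural network potential. For the addition, the calculation finds a reaction energy of -24.6 kcal/mol, between the isolated, relaxed molecules of both sides. The step has a barrier of 3.3 kcal/mol; the blind guess of 5.0 kcal/mol for the barrier came out 1.7 kcal/mol too high. The barrier is that of one starting conformer.

For the alkene bond, the optimised structures give C4-C1 at 1.33 Å at the reactant end of the path, a C4-C1 distance of 1.37 Å at the transition state and a C4-C1 distance of 1.50 Å at the path's product end. The bond between the radical carbon and its nitrogen shows an N9-C2 length of 1.37 Å at the path's start, an N9-C2 distance of 1.38 Å at the saddle and an N9-C2 distance of 1.45 Å at the end of the path. The new bond has C4-C2 at 1.56 Å at the end of the path. Next comes a C4-C2 distance of 2.27 Å at the saddle, and the forecast of 2.32 Å for C4-C2 was 0.05 Å too long. The potential stands in for ωB97M-V/def2-TZVPD. To agree with DFT on like steps, the energy of the separated reactants was raised by four tenths of a kcal/mol.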